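`Clc1ccc(/[CH:3]=[S+:8]/[O-:4])cc1.C[C:5]#[C:9]CC#N`

Five atoms make up the ring in which the bonds change: C3, S8 and O4 from one partner, C5 and C9 from the other. The reaction as drawn is `Clc1ccc(/[CH:3]=[S+:8]/[O-:4])cc1.C[C:5]#[C:9]CC#N>>C[C:5]1=[C:9](CC#N)[C@@H:3](c2ccc(Cl)cc2)[S:8][O:4]1`. The step drawn here, read from left to right, is a 1,3-dipolar cycloaddition of a sulfine (a thiocarbonyl oxide) to an alkyne.

Take nothing on trust and read the drawing atom by atom. On the left, C3 carries one hydrogen and an aryl ring with chlorine para to it, and a double bond joins C3 to S8. S8 bears a formal plus charge and is bonded to O4, which bears a formal minus charge. In the second partner a triple bond joins C5 to C9; C5 carries a methyl group, and C9 carries a methylene that ends in the cyano group. On the right, the five atoms stand in one ring, closed in the sequence C3, S8, O4, C5, C9. Two bonds form, C3-C9 and O4-C5, and each joins an atom of the first partner to an atom of the second. C3-S8 drops to a single bond. C5 and C9 remain joined, now by a double bond inside the ring, and the formal charges are gone. The pairs to watch are C3 with C9 and O4 with C5.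

The drawing gives only the two ends. What lies between them has to come from the calculation, and its terms come first. Unless something else is named, an energy here is an electronic energy at B3LYP-D3(BJ)/def2-SVP in the gas phase, and a barrier is counted from the complex of the two partners. By bond order is meant the Wiberg bond order in the IAO basis.

How far apart are C3 and C9, and O4 and C5, near the start? 3% into the stretch of the path in which the bonds change, the electronic energy at B3LYP-D3(BJ)/def2-SVP in the gas phase stands at 8.9 kcal/mol above the complex of the two partners; C3-C9 is 2.66 Å long (bond order 0.06), O4-C5 is 2.53 Å long (0.06).

Where, then, is the top of the climb? The transition state lies at 39% of the stretch of the path in which the bonds change. How high is it? In the calculation the climb comes out as a barrier of 17.8 kcal/mol in electronic energy above the complex of the two partners at B3LYP-D3(BJ)/def2-SVP in the gas phase. Beside it stands a barrier of 24.4 kcal/mol in electronic energy above the complex of the two partners at ωB97M-V/def2-TZVP//B3LYP-D3(BJ)/def2-SVP in the gas phase.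

How much of their change have the two forming bonds made at that top? The two forming bonds have made 30% of their change in bond order at the transition state, on average: by that measure (under 40% early, over 60% late) it is early; where it lies on the way, in per cent of the stretch, is another measure. Along the path the bonds change in one stage.

What do C3-C9 and O4-C5 look like beyond the top? 77% into the stretch of the path in which the bonds change, the electronic energy at B3LYP-D3(BJ)/def2-SVP in the gas phase stands at 10.8 kcal/mol below the complex of the two partners; C3-C9 is 1.80 Å long (bond order 0.83), O4-C5 is 1.70 Å long (0.80).

The point at 77% of that stretch is not the path's end: its energy stands 42.8 kcal/mol above the minimum at the product end of the path. The calculation gives a reaction energy in electronic energy between the minima at the two ends of the path at B3LYP-D3(BJ)/def2-SVP in the gas phase that comes to -53.6 kcal/mol. The def2-SVP basis is too small for the bonds of oxidised sulfur. On the same geometries the more reliable ωB97M-V/def2-TZVP gives this step a reaction energy of -47.9 kcal/mol.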